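A: We begin at the reactant end with `[CH2:5]=[C:2]([CH2:8][S@+:3](C)[CH-:1]C(=O)OC)OCC`. S3 carries the formal plus charge and three carbons: a methyl group, C1 and C8. C1 carries the formal minus charge and the ester group. C8 is a methylene joined to C2, and C2 holds the ethoxy group and a double bond to the terminal methylene C5.

B: So C1, S3, C8, C2 and C5 make a chain of five atoms, with C1 and C5 at its two ends. What is the step as drawn?

A: With labels, it is `CCO[C:2](=[CH2:5])[CH2:8][S@+:3](C)[CH-:1]C(=O)OC>>CCO[C:2]([CH2:5][C@@H:1](C(=O)OC)[S:3]C)=[CH2:8]`. The step drawn here, read from left to right, is a [2,3]-sigmatropic rearrangement of an allylic sulfonium or ammonium ylide.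

B: Reading the two sides, C5-C1 forms between the ends of the chain and C8-S3 breaks.

A: In the drawing, C5-C2 drops to a single bond and C2-C8 rises to a double bond. S3 stays on C1 and keeps its methyl group. The ester group stays on C1 as well, and the ethoxy group stays on C2. On the right-hand side the formal charges on S3 and C1 are gone.

B: Then two bonds are ours to follow, C5-C1 and C8-S3, along the path from the reactant end. Set the terms.

A: Bond orders are Wiberg bond orders in the IAO basis and charges are IAO charges. What follows is electronic energy at B3LYP-D3(BJ)/def2-SVP in the gas phase, with each barrier counted from the minimum at the reactant end of the path, wherever nothing else is named.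

B: Give me C5-C1 and C8-S3 at a point near the reactant end.

A: In the calculation, 2% of the way along the stretch of the path in which the bonds change, the electronic energy at B3LYP-D3(BJ)/def2-SVP in the gas phase lies 1.9 kcal/mol above the minimum at the reactant end of the path; C5-C1 measures 3.18 Å (bond order 0.03), C8-S3 measures 1.96 Å (0.72).

B: Where does the transition state lie?

A: The transition state lies at 48% of the stretch of the path in which the bonds change.

B: How high is it?

A: The climb comes out as a 7.6 kcal/mol barrier in electronic energy above the minimum at the reactant end of the path at B3LYP-D3(BJ)/def2-SVP in the gas phase. Beside it stands a 17.5 kcal/mol barrier in electronic energy above the minimum at the reactant end of the path at ωB97M-V/def2-TZVP//B3LYP-D3(BJ)/def2-SVP in the gas phase.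

B: Do C5-C1 and C8-S3 change together or one after the other?

A: Along the path C8-S3 changes before C5-C1. C8-S3 is half changed at 41% of the stretch of the path in which the bonds change, and C5-C1 is half changed at 69% of that stretch. The path has a single stage.

B: How far have the two bonds moved at the transition state?

A: At the transition state the two forming and breaking bonds stand, on average, at 39% of their change in bond order; under 40% counts as early and over 60% as late, so it is early; the per cent of the stretch measures something else, the place on the way.

B: Now C5-C1 and C8-S3 on the product side of the transition state.

A: Look again at C5 with C1, and C8 with S3. 99% of the way along the stretch of the path in which the bonds change, the electronic energy at B3LYP-D3(BJ)/def2-SVP in the gas phase lies 18.9 kcal/mol below the minimum at the reactant end of the path; C5-C1 measures 1.61 Å (bond order 0.91), C8-S3 measures 2.91 Å (0.03). The path goes on beyond the point at 99% of that stretch: the energy there is still 12.6 kcal/mol above the minimum at the product end of the path. The step has a reaction energy of -31.5 kcal/mol in electronic energy between the minima at the two ends of the path at B3LYP-D3(BJ)/def2-SVP in the gas phase.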